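Which bonds change when this small ring comes apart, how high is the barrier, and what margin do I keep for a further step like it?

Start with the ring in which the bonds change, the four reacting atoms at the saddle point, and with the reaction as drawn: `C=[C:2]1[C:5](=O)[NH:3][CH:4]1C>>[H]/[N:3]=[CH:4]\C.C=[C:2]=[C:5]=O`. In this step, as in every member of its class, a carbon-carbon bond breaks, a carbon-nitrogen bond breaks, a carbon-carbon single bond becomes a double bond and a carbon-nitrogen single bond becomes a double bond; the members are steps that start from one molecule, all from two public data sets and recomputed here. The sorting looks at the changing bonds and at which of them share an atom, at nothing beyond in the molecule; the members hold up to 9 non-hydrogen atoms.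

Now let us take the drawing one piece at a time. The reactant `C=[C:2]1[C:5](=O)[NH:3][CH:4]1C` is a single molecule with a four-membered ring, running from C2 to C5, on to N3, on to C4 and back to C2. C5 carries the carbonyl oxygen and is joined to N3, which carries one hydrogen, and that gives an amide link inside the ring. C4 carries one hydrogen and a methyl group. C2 carries a methylene group through a double bond outside the ring. Two ring bonds break, C4-C2 and N3-C5, and they share no atom. C5-C2 rises to a double bond, and C4-N3 rises to a double bond. The ring is gone, and two molecules stand in its place. In `[H]/[N:3]=[CH:4]\C`, an imine, N3 now bears its hydrogen and a double bond to C4, and C4 bears its hydrogen and the methyl group. In `C=[C:2]=[C:5]=O`, C2 now bears two double bonds, one to the methylene carbon and one to C5, and C5 bears a second double bond, to the oxygen.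

One level throughout, B3LYP-D3(BJ)/def2-SVP, geometries and harmonic frequencies included; 298.15 K, an ideal gas at 1 atm; in this class one molecule passes through the saddle point; each barrier is taken from the minimum at the reactant end of the path. Three terms lead from the electronic barrier to the free energy of activation: zero-point energy, thermal enthalpy, and minus the temperature times the entropy, each as a change. For this step the calculation gives 71.2 kcal/mol in electronic energy and 67.4 kcal/mol in free energy: its correction is -3.8 kcal/mol. -1.2 kcal/mol is the entropy term by itself: translation and nearly all rotation of the single molecule carry through to the saddle point unchanged. -3.5 kcal/mol is the median correction over 77 of the class's steps, and -4.7 kcal/mol to -2.2 kcal/mol holds four in five of them; the step told here lies inside that range. To estimate a further step of this class, take 3.5 kcal/mol off its electronic barrier and expect to be within 1.3 kcal/mol, as for at least four in five counted steps. Here: 71.2 kcal/mol less 3.5 kcal/mol leaves 67.7 kcal/mol, against 67.4 kcal/mol computed: 0.3 kcal/mol apart, inside the margin.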